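I look at the drawn molecules and note what sits on each reacting atom. The ketone `C[C:8](=[O:1])/[CH:4]=[CH:3]/Cl` has a chlorine on C3. C3 is joined to C4, C4 is joined to the carbonyl carbon C8, and C8 holds O1 and a methyl group. The vinylfuran `c1coc([CH:5]=[CH2:2])c1` has the furan ring on C5, and C2 is an unsubstituted methylene end.

The four-atom unit of the ketone ends in O1 and C3. The vinyl group ends in C5 and C2. That leaves me two pairings. One joins C3 to C5 and O1 to C2. It gives `C[C:8]1=[CH:4][C@@H:3](Cl)[C@H:5](c2ccco2)[CH2:2][O:1]1` on the exo substituted carbon at beta-carbon path and `C[C:8]1=[CH:4][C@H:3](Cl)[C@H:5](c2ccco2)[CH2:2][O:1]1` on the endo substituted carbon at beta-carbon path. The other joins C3 to C2 and O1 to C5. It gives `CC1=C[C@H](Cl)C[C@H](c2ccco2)O1` on the endo substituted carbon at oxygen path and `CC1=C[C@@H](Cl)C[C@H](c2ccco2)O1` on the exo substituted carbon at oxygen path.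

Each path forms two bonds. Whichever pairing I take, C8-O1 drops to a single bond, C3-C4 drops to a single bond, C4-C8 rises to a double bond, and C5-C2 drops to a single bond. On all four paths the reacting atoms form a ring of six atoms at the transition state. One convention before I go on: bond orders are Wiberg bond orders in the IAO basis and charges are IAO charges, at B3LYP-D3(BJ)/def2-SVP.

What should happen? The forecaster reasoned that C2 would be the nucleophilic end and C3 the electrophilic end. The forecaster reasoned that C3-C2 would form ahead of the other bond. It reasoned that the furan ring would stabilize the charge building on C5. The forecaster expected that placing the substituted carbon at oxygen would give clearly lower barriers than placing it at the beta-carbon. The forecaster thought that the endo arrangement would have the lower barrier within each pairing. The forecaster expected that the endo path with the substituted carbon at oxygen would be lowest, its exo counterpart next, then the endo path at the beta-carbon and then the exo one.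

Unless something else is named, barriers are counted from the separated molecules and given in electronic energy, in the gas phase, at ωB97M-V/def2-TZVP//B3LYP-D3(BJ)/def2-SVP. The blind forecast that the barriers would rise in the order the endo substituted carbon at oxygen path, the exo substituted carbon at oxygen path, the endo substituted carbon at beta-carbon path and the exo substituted carbon at beta-carbon path holds as far as the calculation tells them apart: in rising order of the barrier in electronic energy above the separated molecules at ωB97M-V/def2-TZVP//B3LYP-D3(BJ)/def2-SVP in the gas phase: the endo substituted carbon at oxygen path, 22.6 kcal/mol, and the exo substituted carbon at oxygen path, 23.0 kcal/mol, about the same; the endo substituted carbon at beta-carbon path, 24.9 kcal/mol; the exo substituted carbon at beta-carbon path, 28.1 kcal/mol.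

I stay with the two paths that have the substituted carbon at oxygen. The barrier in electronic energy above the separated molecules at ωB97M-V/def2-TZVP//B3LYP-D3(BJ)/def2-SVP in the gas phase of the endo substituted carbon at oxygen path and that of the exo substituted carbon at oxygen path lie 0.4 kcal/mol apart, which counts as about the same. The endo substituted carbon at oxygen path and the exo substituted carbon at oxygen path lie too close to name a winner. For the two endo paths, the barrier in electronic energy above the separated molecules at ωB97M-V/def2-TZVP//B3LYP-D3(BJ)/def2-SVP in the gas phase of the endo substituted carbon at oxygen path lies 2.3 kcal/mol below that of the endo substituted carbon at beta-carbon path. Next I check the products of the four ring closures. In rising order of the reaction energy in electronic energy between the separate, relaxed molecules of the two sides at ωB97M-V/def2-TZVP//B3LYP-D3(BJ)/def2-SVP in the gas phase: the exo substituted carbon at oxygen path, -30.4 kcal/mol; the endo substituted carbon at beta-carbon path, -29.0 kcal/mol, and the endo substituted carbon at oxygen path, -28.8 kcal/mol, and the exo substituted carbon at beta-carbon path, -28.2 kcal/mol, about the same.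

Now I look inside the transition states. I begin with the beta-carbon pairing on its exo path. C3-C5 has covered 39% of the way to its product bond order at the transition state of the exo substituted carbon at beta-carbon path, and O1-C2 has covered 48% of the way to its product bond order. The transition state of the exo substituted carbon at beta-carbon path is central.

I turn to the endo path at oxygen. C3-C2 has covered 55% of the way to its product bond order at the transition state of the endo substituted carbon at oxygen path, and O1-C5 has covered 18% of the way to its product bond order. At the transition state of the endo substituted carbon at oxygen path, O1-C5 is less advanced than C3-C2, and the transition state of the endo substituted carbon at oxygen path is early.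

Back at the beta-carbon, I take the endo path. C3-C5 has covered 41% of the way to its product bond order at the transition state of the endo substituted carbon at beta-carbon path, and O1-C2 has covered 47% of the way to its product bond order. The transition state of the endo substituted carbon at beta-carbon path is central.

That leaves the exo path at oxygen. C3-C2 has covered 53% of the way to its product bond order at the transition state of the exo substituted carbon at oxygen path, and O1-C5 has covered 19% of the way to its product bond order. At the transition state of the exo substituted carbon at oxygen path, C3-C2 is further along than O1-C5, and the transition state of the exo substituted carbon at oxygen path is early.

I have one atom left to compare across the paths, the carbonyl oxygen. In rising order of the charge on O1 at the transition state: the endo substituted carbon at oxygen path, -0.48 e, and the exo substituted carbon at oxygen path, -0.48 e, about the same; the endo substituted carbon at beta-carbon path, -0.41 e, and the exo substituted carbon at beta-carbon path, -0.41 e, about the same. Does the charge on O1 at the transition state go along with the barrier here?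

Among the four paths, in every pair that differs in both, the lower barrier in electronic energy above the separated molecules at ωB97M-V/def2-TZVP//B3LYP-D3(BJ)/def2-SVP in the gas phase goes with the more negative charge on O1 at the transition state; in one further pair the barrier differs though that charge does not.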